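`C[Si](C)(C)C[C@H:7]1[CH:1]=[CH:2][CH2:5][N:8]=[N:3]1>>C[Si](C)(C)C/[CH:7]=[CH:1]/[CH:2]=[CH2:5].[N:8]#[N:3]`

`c1cc([C@H:7]2[CH:1]=[CH:2][CH2:5][N:8]=[N:3]2)co1>>c1cc(/[CH:7]=[CH:1]/[CH:2]=[CH2:5])co1.[N:3]#[N:8]`

Each of the two reactions drawn here, read from left to right, is a retro-Diels-Alder loss of dinitrogen from a 3,6-dihydropyridazine to a diene.

The same ring and the same bond changes appear in the (trimethylsilyl)methyl member and the 3-furyl member. Each reactant is a six-membered ring with two adjacent nitrogen atoms joined by a double bond and with one carbon-carbon double bond. Around the ring the atoms run C7, C1, C2, C5, N8, N3, with the double bonds drawn at C1-C2 and N8-N3. Two bonds break, C7-N3 and C5-N8, and none forms between atoms unbonded in the reactant. C7-C1 and C2-C5 each rise to a double bond, C1-C2 drops to a single bond, and N8-N3 rises to the triple bond of dinitrogen. The one group that is changed sits on C7, an atom that loses a bond; C5, the other such carbon, is a methylene carbon in both reactants. In the (trimethylsilyl)methyl member, C7 carries a methylene carbon bonded to a silicon atom with three methyl groups. In the 3-furyl member, C7 is bonded directly to a carbon of a furan ring. Each reaction gives dinitrogen, from N8 and N3, and a diene with the chain C7-C1-C2-C5, the group on C7 and a terminal methylene at C5.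

The level B3LYP-D3(BJ)/def2-SVP and the gas phase hold for every barrier here; for either member a barrier is the height above the reactant at its lowest located minimum; at 1.0 kcal/mol or less a gap counts as too close to call; one set of geometries, from B3LYP-D3(BJ)/def2-SVP, serves both kinds of energy, and the harmonic frequencies come from there too; a zero-point-corrected energy holds the electronic energy and the zero-point energy of the harmonic vibrations.

In electronic energy the calculation gives 8.0 kcal/mol for the (trimethylsilyl)methyl member and 5.8 kcal/mol for the 3-furyl member: the 3-furyl member has the lower one, by 2.2 kcal/mol.

In the zero-point-corrected energy, the (trimethylsilyl)methyl member has a barrier of 6.4 kcal/mol and the 3-furyl member one of 4.1 kcal/mol: the two lie 2.3 kcal/mol apart, and the 3-furyl member has the lower barrier.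

With the change of the kind of energy the (trimethylsilyl)methyl member's barrier moves by -1.6 kcal/mol and the 3-furyl member's by -1.7 kcal/mol; the gap between the two, counted as the 3-furyl member's barrier less the (trimethylsilyl)methyl member's, changes from -2.2 kcal/mol to -2.3 kcal/mol, by 0.1 kcal/mol.

Across 315 counted pairs of 253 reactions in this class, the median size of a barrier's move is 1.8 kcal/mol, that of a gap's move 0.1 kcal/mol; 0.3 kcal/mol or less holds for eight of ten gaps; where the gap is called in electronic energy, in 144 pairs, the order holds in the zero-point-corrected energy in 131, turns in none and is too close to call in 13; this pair is among those counted.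

With a further pair of the class in view, the gap in electronic energy carries over to the zero-point-corrected energy as it is, within 0.3 kcal/mol in eight cases of ten; a barrier by itself moves by 1.8 kcal/mol in the median, at least twice as far as a gap (0.1 kcal/mol); these numbers leave aside how near the harmonic treatment comes to the truth.

Worked on this pair: a move of 0.1 kcal/mol, within the 0.3 kcal/mol that eight of ten keep; and the order stands: the lower barrier is the 3-furyl member's in electronic energy and in the zero-point-corrected energy.

How often such an estimate holds was counted on some computed cases of the class; for further cases it may hold less often.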